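Student: What sits on each side of this step, and which atoms end up bonded to which?

Tutor: Look at the reaction as drawn, `COC(=O)[N-:8]/[N+:3](C)=[N:4]/C.CC[C:1]#[CH:7]>>CC[C:1]1=[CH:7][N:8](C(=O)OC)[N:3](C)[N:4]1C`, where a methoxycarbonyl group sits on N8, a methyl group sits on each of N3 and N4, an ethyl group sits on C1 and a hydrogen sits on C7. The step drawn here, read from left to right, is a 1,3-dipolar cycloaddition of an azimine to an alkyne. The azimine, `C/[N:4]=[N+:3](\C)[N-:8]C(=O)OC`, is an open chain of three nitrogens: N8 bears the formal negative charge, N3 bears the formal positive charge, and N3 and N4 share a double bond. The alkyne, `[CH:7]#[C:1]CC`, has its triple bond between C1 and C7, at the end of its carbon chain. The product, `CC[C:1]1=[CH:7][N:8](C(=O)OC)[N:3](C)[N:4]1C`, is a ring of five atoms, C1, C7, N8, N3 and N4, and it carries no formal charges. Two bonds are new on the product side: N4-C1 forms and N8-C7 forms. No bond is gone. N4-N3 drops to a single bond, and C1-C7 drops to a double bond inside the ring.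

The energies are electronic, in the gas phase; only the level of the energy changes: the geometries are those of B3LYP-D3(BJ)/def2-SVP; a reaction energy is the difference between the separate, relaxed molecules of the two sides. For this step the calculation gives a reaction energy of -56.7 kcal/mol at B3LYP/def2-SVP and of -64.7 kcal/mol at B3LYP-D3(BJ)/def2-SVP; the shift is -8.0 kcal/mol. Among the 413 steps counted for this class, shifts run from -9.8 kcal/mol to -6.8 kcal/mol in eight cases of ten, with a median of -8.1 kcal/mol; this step, one of those counted, lies inside that span. As to a further step of the class, take 8.1 kcal/mol off its reaction energy at B3LYP/def2-SVP to estimate the one at B3LYP-D3(BJ)/def2-SVP, give or take 1.7 kcal/mol (how far the span above reaches from its median); the margin tells how well the one level can stand in for the other in this class, not how accurate either is. This step by the rule: -56.7 kcal/mol less 8.1 kcal/mol comes to -64.8 kcal/mol; the calculation at B3LYP-D3(BJ)/def2-SVP has -64.7 kcal/mol, a gap of 0.1 kcal/mol, inside the margin.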